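`C=[C:8](/[C:3](C)=[CH:1]\C)[NH:5]N`

The bonds to be made and cut back here are N5-C1 and C3-C1, on the labelled atoms of `C=[C:8](/[C:3](C)=[CH:1]\C)[NH:5]N>>C=[C:8]1[C-:3](C)[C@@H:1](C)[N@@H+:5]1N`. A class here gathers steps in which the same bonds change; in this step a carbon-nitrogen bond forms and a carbon-carbon double bond becomes a single bond; its fellow members are steps that start from one molecule, from a public data set, recomputed here. Of a structure only the changing bonds, and which of them have an atom in common, decide on membership; 10 non-hydrogen atoms is the largest member's size. The reactant is a single open-chain diene. C8 carries a terminal methylene group and is bonded to both N5 and C3. N5 carries one hydrogen and an amino group, and these two nitrogens form a hydrazine unit on the chain. C3 carries a methyl group and is double-bonded to C1, and C1 carries one hydrogen and a methyl group. In the reactant, N5 and C1 are linked only through C8 and C3. N5-C1 forms, and C3-C1 drops to a single bond. New in the product is a four-membered ring of N5, C1, C3 and C8, with the methylene group outside the ring on C8. N5 now bears a formal positive charge along with its hydrogen and its amino group. C3 bears a formal negative charge beside its methyl group. C8 and C1 each link these two charged atoms. C1, with its hydrogen and methyl group, is now a drawn stereocentre, and N5 is drawn with a defined configuration as well.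

Gas phase, electronic energies, barriers from the minimum at the reactant end of the path; the geometries come from B3LYP-D3(BJ)/def2-SVP. Between M06-2X/def2-TZVP and ωB97M-V/def2-TZVP this step's barrier moves by -1.2 kcal/mol: from 68.3 kcal/mol to 67.1 kcal/mol. Over 96 steps of the class, computed alike, that change has a median of -1.2 kcal/mol; its middle eight tenths run from -2.0 kcal/mol to 0.0 kcal/mol: this step lies inside that span. To estimate the barrier at ωB97M-V/def2-TZVP of a next step computed alike, take its barrier at M06-2X/def2-TZVP, add the median of the class and keep 1.2 kcal/mol as allowance; eight of ten or more of the counted steps lay inside. If nothing is added, this step's barrier at M06-2X/def2-TZVP is 1.2 kcal/mol off the one at ωB97M-V/def2-TZVP; the class's median added gives a sum of 67.1 kcal/mol, 0.0 kcal/mol away: within the allowance. This step belongs to the 96 steps counted.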